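`FC(F)(F)c1ccc([C:3]#[C:8][CH2:6][O:7][CH:2]=[CH2:5])cc1`

Take the ring of six reacting atoms at the saddle point of this step, C5, C2, O7, C6, C8 and C3, and read them off the reaction as drawn: `FC(F)(F)c1ccc([C:3]#[C:8][CH2:6][O:7][CH:2]=[CH2:5])cc1>>FC(F)(F)c1ccc([C:3]([CH2:5][CH:2]=[O:7])=[C:8]=[CH2:6])cc1`. Follow the chain on the left of the arrow with me. C5 is the methylene end of the vinyl group, C2 carries O7, O7 is joined to the methylene carbon C6, C6 is joined to C8, and C8 is triple-bonded to C3, which bears the benzene ring with the trifluoromethyl group. What must change? C5-C3 forms and O7-C6 breaks. C2-O7 rises to a double bond, C5-C2 drops to a single bond and C6-C8 rises to a double bond. C8-C3, drawn triple on the left, stands double on the right. The step drawn here, read from left to right, is a propargyl Claisen-type [3,3]-sigmatropic rearrangement to an allene.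

Where were these structures found? The saddle point and the minima on both sides were optimised at B3LYP-D3(BJ)/def2-SVP, and you meet two other levels here as single points on those structures, B3LYP/6-31G(d) and PBE0-D3(BJ)/def2-TZVP. That leaves you with open questions. What does each of those levels do to the barrier of this one saddle point? How high is the barrier at each level? And what is the reaction energy at each? One convention comes ahead of any number: here the level is B3LYP-D3(BJ)/def2-SVP in the gas phase, energies are told in electronic energy and a barrier is measured from the reactant at its lowest located minimum, save where something else is named.

Start with the shifts. In the calculation, in electronic energy in the gas phase, the change from B3LYP-D3(BJ)/def2-SVP to B3LYP/6-31G(d)//B3LYP-D3(BJ)/def2-SVP raises the barrier, counted from the reactant at its lowest located minimum, by 1.2 kcal/mol. What about the other level? As computed, in electronic energy in the gas phase, the change from B3LYP-D3(BJ)/def2-SVP to PBE0-D3(BJ)/def2-TZVP//B3LYP-D3(BJ)/def2-SVP moves the barrier, counted from the reactant at its lowest located minimum, by 0.9 kcal/mol: the two values count as about the same.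

So how high is the barrier itself? The calculation finds a 29.6 kcal/mol barrier in electronic energy above the reactant at its lowest located minimum at B3LYP-D3(BJ)/def2-SVP in the gas phase. Next in line stands a 30.8 kcal/mol barrier in electronic energy above the reactant at its lowest located minimum at B3LYP/6-31G(d)//B3LYP-D3(BJ)/def2-SVP in the gas phase. And the last of the three is a 30.5 kcal/mol barrier in electronic energy above the reactant at its lowest located minimum at PBE0-D3(BJ)/def2-TZVP//B3LYP-D3(BJ)/def2-SVP in the gas phase.

Now turn to the two ends of the path. Where does the product lie relative to the reactant? The computed answer starts with a -21.6 kcal/mol reaction energy in electronic energy between the reactant and the product, each at its lowest located minimum at B3LYP-D3(BJ)/def2-SVP in the gas phase. Next comes a -19.6 kcal/mol reaction energy in electronic energy between the reactant and the product, each at its lowest located minimum at B3LYP/6-31G(d)//B3LYP-D3(BJ)/def2-SVP in the gas phase. The remaining level brings a -21.4 kcal/mol reaction energy in electronic energy between the reactant and the product, each at its lowest located minimum at PBE0-D3(BJ)/def2-TZVP//B3LYP-D3(BJ)/def2-SVP in the gas phase.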